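`[CH3:6][OH:5].COC(OC)[C:3](C1CC1)=[O:1]`

The carbonyl carbon C3 of `COC(OC)[C:3](=[O:1])C1CC1` sits between a cyclopropyl group and a carbon carrying two methoxy groups, and its oxygen is O1. In `[CH3:6][OH:5]`, the carbon C6 carries H6 and the oxygen O5 carries H5. The whole step as drawn is `[CH3:6][OH:5].COC(OC)[C:3](C1CC1)=[O:1]>>[CH2:6]=[O:5].COC(OC)[C@H:3](C1CC1)[OH:1]`. As drawn, from left to right, this step is an uncatalysed transfer of two hydrogens from an alcohol to a carbonyl group.

The drawing fixes the bookkeeping of bonds: H6-C3 and H5-O1 form, while H6-C6 and O5-H5 break. C3-O1 drops to a single bond, and C6-O5 rises to a double bond. C6 ends as the carbon of `[CH2:6]=[O:5]`, and C3 ends in `COC(OC)[C@@H](O)C1CC1` carrying the former H6 and a hydroxyl group. The discussion stays with this one saddle point. How high does it stand? In which kind of energy is that height quoted, and from which zero is it counted?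

Throughout, energies are given in electronic energy at ωB97M-V/def2-TZVP//B3LYP-D3(BJ)/def2-SVP in the gas phase, unless something else is named, and a barrier is counted from the separated molecules. For the two hydrogens to move, the calculation finds a barrier in electronic energy above the separated molecules at ωB97M-V/def2-TZVP//B3LYP-D3(BJ)/def2-SVP in the gas phase that comes to 30.2 kcal/mol. The vibrational ground state enters next, and the saddle point then stands at a barrier in electronic energy with zero-point energy above the separated molecules at ωB97M-V/def2-TZVP//B3LYP-D3(BJ)/def2-SVP in the gas phase that comes to 27.7 kcal/mol. Thermal terms lead on to a barrier in enthalpy above the separated molecules at ωB97M-V/def2-TZVP//B3LYP-D3(BJ)/def2-SVP in the gas phase that comes to 26.6 kcal/mol.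

The free energy of activation is the difference in Gibbs free energy between the transition state and the starting state, the quantity that transition state theory places in the exponent of the rate constant. For this step, that quantity appears as a barrier in free energy (harmonic, 1 atm) above the separated molecules at ωB97M-V/def2-TZVP//B3LYP-D3(BJ)/def2-SVP in the gas phase that comes to 40.1 kcal/mol. Replacing the account of the low vibrations gives a barrier in free energy (low modes after Grimme, 1 atm) above the separated molecules at ωB97M-V/def2-TZVP//B3LYP-D3(BJ)/def2-SVP in the gas phase that comes to 40.3 kcal/mol. The standard state remains to be varied, and that choice produces a barrier in free energy (harmonic, 1 M) above the separated molecules at ωB97M-V/def2-TZVP//B3LYP-D3(BJ)/def2-SVP in the gas phase that comes to 38.2 kcal/mol. Combining it with the other account of the low vibrations yields a barrier in free energy (low modes after Grimme, 1 M) above the separated molecules at ωB97M-V/def2-TZVP//B3LYP-D3(BJ)/def2-SVP in the gas phase that comes to 38.4 kcal/mol.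

From where, then, does the count begin? A second zero places the saddle point at a barrier in electronic energy above the complex of the two partners at ωB97M-V/def2-TZVP//B3LYP-D3(BJ)/def2-SVP in the gas phase that comes to 37.1 kcal/mol. The same zero carries a barrier in free energy (low modes after Grimme, 1 M) above the complex of the two partners at ωB97M-V/def2-TZVP//B3LYP-D3(BJ)/def2-SVP in the gas phase that comes to 34.8 kcal/mol. The enthalpy count from that zero comes to a barrier in enthalpy above the complex of the two partners at ωB97M-V/def2-TZVP//B3LYP-D3(BJ)/def2-SVP in the gas phase that comes to 31.7 kcal/mol.

The step ends on a reaction energy of 10.0 kcal/mol in electronic energy between the minima at the two ends of the path at ωB97M-V/def2-TZVP//B3LYP-D3(BJ)/def2-SVP in the gas phase. The same step shows a reaction energy of 11.4 kcal/mol in electronic energy between the minima at the two ends of the path at B3LYP-D3(BJ)/def2-SVP in the gas phase.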